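Question: for the boat path of the rearrangement `CN(C)/[CH:6]=[CH:2]/[O:3][CH2:8]/[CH:9]=[CH:1]/C>>CN(C)[C@H:6]([C@H:1](C)[CH:9]=[CH2:8])[CH:2]=[O:3]`, how high is the barrier, how long are the two changing sigma bonds at the saddle point, and where on the path does the saddle point lie?

The forecaster could see the two drawn structures, the list of bonds that change, and the shape asked for. It could see no energy, no length and no bond order. What the structures show is this. In `CN(C)/[CH:6]=[CH:2]/[O:3][CH2:8]/[CH:9]=[CH:1]/C` the atoms C6, C2, O3, C8, C9 and C1 stand in a chain. C6-C1 forms and O3-C8 breaks. C2-O3 rises to a double bond, and so does C8-C9. C6-C2 drops to a single bond, as does C9-C1. The reacting atoms form a ring of six atoms at the transition state, and that ring is a boat. C6 carries the dimethylamino group, C1 carries a methyl group, and the outcome is the aldehyde `CN(C)[C@H:6]([C@H:1](C)[CH:9]=[CH2:8])[CH:2]=[O:3]`.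

The forecaster reasoned that the dimethylamino group would push electron density through C6 and C2 onto O3. It thought that this should ease the loosening of O3-C8, and that the barrier should drop compared with a parent ether lacking the group. The forecaster argued that the boat shape would cost energy against a chair. The barrier it guessed was a balance of these two effects. For the geometry the forecaster pictured a stretched breaking bond and a forming bond that would still be long. It expected both bonds to have changed to a like degree, so that the saddle point should lie in the middle of the path.

Geometry comes before energy. The optimised ether has an O3-C8 distance of 1.41 Å at the reactant end of the path, and the aldehyde has a C6-C1 distance of 1.55 Å at the product end of the path. Between them, the saddle point shows a C6-C1 distance of 2.61 Å at the transition state. On this forming bond, the forecast of 2.30 Å for C6-C1 is 0.31 Å shorter than the calculated value. The bond to oxygen is found with an O3-C8 distance of 2.14 Å. The forecast of 2.05 Å for O3-C8 is 0.09 Å shorter than the calculated value and counts as a hit.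

How far has each bond come? A word on terms: by bond order is meant the Wiberg bond order in the IAO basis, by charge the IAO charge. In the calculation, C6-C1 stands at 20% of its change in bond order at the transition state, while O3-C8 stands at 69% of its change in bond order. The two bonds have thus changed less evenly than the forecaster expected, with O3-C8 ahead. For the pair, the two forming and breaking bonds have made 45% of their change in bond order on average. As to the place of the saddle point on the path, the blind forecast that the transition state would be central holds: this is a central transition state.

Now the height. The convention is that energies are given in electronic energy at B3LYP-D3(BJ)/def2-SVP in the gas phase, unless something else is named, and a barrier is counted from the minimum at the reactant end of the path. Single points on the same geometries give a barrier of 33.2 kcal/mol in electronic energy above the minimum at the reactant end of the path at M06-2X/def2-TZVP//B3LYP-D3(BJ)/def2-SVP in the gas phase. A third functional yields a barrier of 29.3 kcal/mol in electronic energy above the minimum at the reactant end of the path at ωB97X-D/6-311+G(d,p)//B3LYP-D3(BJ)/def2-SVP in the gas phase. The whole step comes with a -10.2 kcal/mol reaction energy in electronic energy between the minima at the two ends of the path at B3LYP-D3(BJ)/def2-SVP in the gas phase. The climb itself comes out as a barrier of 22.4 kcal/mol in electronic energy above the minimum at the reactant end of the path at B3LYP-D3(BJ)/def2-SVP in the gas phase. Concerning that height, the blind forecast of 28.0 kcal/mol for the barrier in electronic energy above the minimum at the reactant end of the path at B3LYP-D3(BJ)/def2-SVP in the gas phase lies 5.6 kcal/mol over the calculated value.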